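`CC(=O)[C@@:8]1([S@@:9](C)=[O:5])CCCC[CH2:6]1`

The H6-C6 bond breaks, the C8-S9 bond breaks and the H6-O5 bond forms in the reaction `CC(=O)[C@@:8]1([S@@:9](C)=[O:5])CCCC[CH2:6]1>>CC(=O)[C:8]1=[CH:6]CCCC1.C[S:9][OH:5]`. As drawn, from left to right, this step is a sulfoxide syn elimination. The reactant `CC(=O)C1([S@@](C)=O)CCCCC1` is built on a six-membered carbon ring. Its labelled form is `CC(=O)[C@@:8]1([S@@:9](C)=[O:5])CCCC[CH2:6]1`. C8 is a ring carbon that carries no hydrogen: besides its two ring neighbours it bears an acetyl group, attached through the carbonyl carbon, and a sulfinyl group, attached through S9. S9 bears a methyl group and the oxygen O5 as well as C8. C6 is one of the two ring neighbours of C8, a methylene carbon that holds H6 and one other hydrogen. The other ring positions are methylene groups with no substituent, and the reactant is drawn with defined stereochemistry at S9.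

The changes can now be read off atom by atom. H6 passes from the ring carbon C6 to the sulfinyl oxygen O5: the H6-C6 bond breaks and the H6-O5 bond forms. The C8-S9 bond breaks in the same step, and this parts the sulfur fragment from the ring. C6-C8 rises to a double bond, and S9-O5 drops to a single bond. One molecule thus gives two. The first product, `CC(=O)C1=CCCCC1`, labelled `CC(=O)[C:8]1=[CH:6]CCCC1`, keeps the six-membered carbon ring and the acetyl group. In it, C8 bears the acetyl group and is doubly bonded to C6, which keeps its one other hydrogen, and the carbonyl carbon stands directly on that double bond. The second product, `CSO`, labelled `C[S:9][OH:5]`, holds the atoms of the former sulfinyl group: S9 still bears the methyl group and is still joined to O5, and O5 now carries the former H6. Neither product is drawn with a stereocentre. In all, one bond forms, two break and two change their order, and each of these lies among the atoms H6, C6, C8, S9 and O5. The acetyl group and the methyl group on sulfur stand beside these changes and have no bond among them.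

Counted from the minimum at the reactant end of the path, the energies are electronic, at B3LYP-D3(BJ)/def2-SVP in the gas phase; how far a bond has come is measured by the share made of its change in Wiberg bond order from end to end of the path. The barrier comes to 16.7 kcal/mol, the reaction energy to -6.3 kcal/mol. The saddle point has H6-O5 at 1.36 Å (bond order 0.34), H6-C6 at 1.26 Å (bond order 0.54) and C8-S9 at 2.57 Å (bond order 0.31). On the mean the three forming and breaking bonds have come 48% of their way at the saddle point; the 65 steps of its class computed alike show a median of 50%, eight of ten between 49% and 52%: this step lies at the lower edge of that span, within a point of its end. Of these steps the half with a reaction energy of +1.2 kcal/mol or under has its saddle points at a median of 50%, the other half at 51%: within a point of each other: in this class the two halves do not part; this step is of the half with the lower reaction energies. The 154 classes computed alike, cut in three by their median reaction energies: in the most downhill third (-108.0 kcal/mol to -35.0 kcal/mol) the classes' saddle points lie at a median of 26%, in the middle third at 39%, in the third at the uphill end (-10.0 kcal/mol to +38.3 kcal/mol) at 51%; this step's class, at +1.2 kcal/mol, is of the last third; for related steps textbooks know this direction, the more downhill the earlier the saddle point, as the Hammond postulate. Within 2 points of the median of this step's class: there lie eight of ten or more of its steps, and so much a next step of the class has to allow for. The def2-SVP basis is too small for the bonds of oxidised sulfur. On the same geometries the more reliable ωB97M-V/def2-TZVP gives this step a barrier of 29.5 kcal/mol and a reaction energy of +1.6 kcal/mol. At ωB97M-V/def2-TZVP the median reaction energy for this step's class would be about +10 kcal/mol in place of +1.2 kcal/mol.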